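What does the step `FC(F)(F)[C:1]#[CH:3].C[B:8](Cl)[Cl:7]>>C[B:8](Cl)/[CH:3]=[C:1](/C(F)(F)F)[Cl:7]` make and break, and what barrier does it have in each of two calculations on one set of geometries? C3-B8 and C1-Cl7 have to be made, and B8-Cl7 has to be broken. The step drawn here, read from left to right, is a haloboration of an alkyne, boron and the halogen adding to one side over four centres. The alkyne `FC(F)(F)[C:1]#[CH:3]` is terminal: C3 carries a hydrogen atom, C1 carries the trifluoromethyl group, and a triple bond joins C1 and C3. Methylboron dichloride `C[B:8](Cl)[Cl:7]` has a three-coordinate boron atom, B8, which carries a methyl group, Cl7 and a second, unlabelled chlorine atom. In the product `C[B:8](Cl)/[CH:3]=[C:1](/C(F)(F)F)[Cl:7]`, C3-C1 is a double bond. C3 now bears B8 beside its hydrogen atom, and C1 bears Cl7 beside the trifluoromethyl group, while B8 is left with C3, the methyl group and the unlabelled chlorine atom. As drawn, B8 and Cl7 stand cis across C3-C1, and the trifluoromethyl group stands trans to B8. Geometries from B3LYP-D3(BJ)/def2-SVP; on them electronic energies in the gas phase, barriers from the separated molecules. Between M06-2X/def2-TZVP and ωB97M-V/def2-TZVP this step's barrier moves by -1.8 kcal/mol: from 25.3 kcal/mol to 23.5 kcal/mol. That move has a median of -2.5 kcal/mol in its class (87 steps computed alike) and runs from -3.2 kcal/mol to -1.9 kcal/mol in eight of ten: this step lies over the upper end of that span. On a next step computed alike the M06-2X/def2-TZVP barrier and the class's median together estimate the barrier that ωB97M-V/def2-TZVP would give, allowance 0.7 kcal/mol: in eight of ten cases or more a counted step stayed within the allowance. With no median added, this step's two barriers, 25.3 kcal/mol and 23.5 kcal/mol, are 1.8 kcal/mol apart; the class's median added gives a sum of 22.8 kcal/mol, 0.7 kcal/mol away: within the allowance; that allowance is the span's longer side from the median: a step can lie beyond the end nearer the median and within the allowance. This step is itself among the 87 steps counted.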